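In the reaction `C/[N+:9]([O-:5])=[CH:6]/C1CC1.FC(F)C[C:1]#[CH:2]>>C[N:9]1[O:5][CH:2]=[C:1](CC(F)F)[C@H:6]1C1CC1`, the nitrone carbon C6 bears one hydrogen and a cyclopropyl ring, and N9 bears a methyl group beside O5. The alkyne is terminal: C2 carries a hydrogen, and C1 carries a difluoroethyl chain. As drawn, from left to right, this step is a 1,3-dipolar cycloaddition of a nitrone to an alkyne. As drawn, C6-C1 and O5-C2 are the two new bonds, and N9, O5, C2, C1 and C6 make up the five-membered ring of the product. C6-N9 drops to a single bond. The product keeps a double bond between C1 and C2.

The forecaster reasoned that both new bonds would form in a single saddle point with no intermediate. It reasoned that the barrier would be governed by the loss of the nitrone's conjugation and the bending of the alkyne out of linearity, offset by developing frontier-orbital overlap. The forecaster judged the cyclopropyl ring and the difluoroethyl chain to be mostly spectators. The forecaster expected that placing the substituted alkyne carbon next to the nitrone carbon would put the barrier somewhat above that of an unsubstituted alkyne. For the reaction energy, the forecaster expected a very downhill step because two strong sigma bonds would form and a carbon-carbon pi bond would remain. It argued that the linear alkyne would become a ring alkene, and that electronic energies without thermal corrections would make the step look very downhill.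

For the numbers, unless something else is named, barriers are counted from the separated molecules and given in electronic energy, in the gas phase, at ωB97M-V/def2-TZVP//B3LYP-D3(BJ)/def2-SVP. The calculation finds a barrier of 13.1 kcal/mol in electronic energy above the separated molecules at ωB97M-V/def2-TZVP//B3LYP-D3(BJ)/def2-SVP in the gas phase. The blind forecast of 17.0 kcal/mol for the barrier in electronic energy above the separated molecules at ωB97M-V/def2-TZVP//B3LYP-D3(BJ)/def2-SVP in the gas phase came out 3.9 kcal/mol too high.

The other starting point is the complex of the two partners. From there the same saddle point carries a barrier of 20.7 kcal/mol in electronic energy above the complex of the two partners at ωB97M-V/def2-TZVP//B3LYP-D3(BJ)/def2-SVP in the gas phase. Counted from the complex of the two partners the barrier in electronic energy at B3LYP-D3(BJ)/def2-SVP in the gas phase is 10.5 kcal/mol higher than counted from the separated molecules. One caution: in a basis of this size each partner borrows the other's basis functions once the two are close, which lowers the complex and the transition state by a few kcal/mol against the separated molecules (basis-set superposition).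

The next question is what happens when the structures stay fixed and the method changes. Keeping the structures of the saddle point and of the minima on both sides as B3LYP-D3(BJ)/def2-SVP gave them, the barrier in electronic energy above the separated molecules in the gas phase is 7.7 kcal/mol at B3LYP-D3(BJ)/def2-SVP, 16.1 kcal/mol at B3LYP/6-31G(d), 9.2 kcal/mol at M06-2X/6-31G(d), 13.9 kcal/mol at ωB97X-D/6-311+G(d,p) and 13.1 kcal/mol at ωB97M-V/def2-TZVP. Taken one method at a time, with B3LYP-D3(BJ)/def2-SVP as the reference, B3LYP/6-31G(d)//B3LYP-D3(BJ)/def2-SVP gives a barrier, counted from the separated molecules, that is 8.4 kcal/mol higher, in electronic energy in the gas phase. Next, with B3LYP-D3(BJ)/def2-SVP as the reference, M06-2X/6-31G(d)//B3LYP-D3(BJ)/def2-SVP gives a barrier, counted from the separated molecules, that is 1.5 kcal/mol higher, in electronic energy in the gas phase, and with B3LYP-D3(BJ)/def2-SVP as the reference, ωB97X-D/6-311+G(d,p)//B3LYP-D3(BJ)/def2-SVP gives a barrier, counted from the separated molecules, that is 6.2 kcal/mol higher, in electronic energy in the gas phase.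

Turning to the medium, going from the gas phase to a conductor-like polarizable continuum model of acetonitrile at B3LYP-D3(BJ)/def2-SVP, in electronic energy, raises the barrier, counted from the separated molecules, by 5.2 kcal/mol, and going from the gas phase to the SMD (solvation model based on density) continuum model of acetonitrile at B3LYP-D3(BJ)/def2-SVP, in electronic energy, raises the barrier, counted from the separated molecules, by 4.9 kcal/mol. For the second solvent, going from the gas phase to a conductor-like polarizable continuum model of toluene at B3LYP-D3(BJ)/def2-SVP, in electronic energy, raises the barrier, counted from the separated molecules, by 2.8 kcal/mol, and going from the gas phase to the SMD (solvation model based on density) continuum model of toluene at B3LYP-D3(BJ)/def2-SVP, in electronic energy, raises the barrier, counted from the separated molecules, by 3.0 kcal/mol.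

The step ends in a reaction energy that comes to -42.4 kcal/mol in electronic energy between the minima at the two ends of the path at ωB97M-V/def2-TZVP//B3LYP-D3(BJ)/def2-SVP in the gas phase. The path also shows a reaction energy that comes to -40.2 kcal/mol in electronic energy between the minima at the two ends of the path at B3LYP-D3(BJ)/def2-SVP in the gas phase. The overall balance stands at a reaction energy that comes to -50.3 kcal/mol in electronic energy between the separate, relaxed molecules of the two sides at ωB97M-V/def2-TZVP//B3LYP-D3(BJ)/def2-SVP in the gas phase. The blind forecast of -44.0 kcal/mol for the reaction energy in electronic energy between the separate, relaxed molecules of the two sides at ωB97M-V/def2-TZVP//B3LYP-D3(BJ)/def2-SVP in the gas phase came out 6.3 kcal/mol too high.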